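Both paths start from the same two molecules: the nitrone `C[C:9]1=[N+:8]([O-:3])CCC1` and the alkyne `COC(=O)C[C:1]#[CH:6]`. The nitrone is a five-membered ring. C9 carries the methyl group and is double-bonded to N8, and N8 carries O3, with the formal positive charge on N8 and the formal negative charge on O3. The alkyne has two different ends. C1 carries the methylene that leads to the ester group, and C6 carries only its hydrogen. Reading the two drawings side by side, the nitrone offers two ends, C9 and O3, and the alkyne offers two carbons, C1 and C6. Each nitrone end takes one alkyne carbon, and a new five-membered ring closes. The drawing leaves open which end takes which carbon, and that choice is the fork.

One way of pairing them is the substituted carbon at carbon path, `C[C:9]1=[N+:8]([O-:3])CCC1.COC(=O)C[C:1]#[CH:6]>>COC(=O)C[C:1]1=[CH:6][O:3][N:8]2CCC[C@@:9]21C`. Here C9-C1 forms and O3-C6 forms, putting the side chain on the carbon next to C9 and the hydrogen-bearing carbon on oxygen. The other pairing is the substituted carbon at oxygen path, `C[C:9]1=[N+:8]([O-:3])CCC1.COC(=O)C[C:1]#[CH:6]>>COC(=O)C[C:1]1=[CH:6][C@@:9]2(C)CCC[N:8]2[O:3]1`. Here C9-C6 forms and O3-C1 forms, and the side chain ends up on the carbon joined to oxygen. The rest of the change is common to both drawings. C9-N8 drops to a single bond, and the triple bond between C1 and C6 becomes a double bond. Each product has two five-membered rings sharing the bond between N8 and C9, and the two products differ in where the side chain sits on the new ring.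

Three questions are open. How far have the new bonds come at each transition state? How high is each barrier? And in what respects do the two transition states differ? Charges are IAO charges and bond orders are Wiberg bond orders in the IAO basis, at B3LYP-D3(BJ)/def2-SVP.

Start with the geometry. On each path the reacting atoms form a ring of five atoms at the transition state: C9, N8, O3 and the two alkyne carbons. For the substituted carbon at carbon path, the optimised structure has lengths of 2.28 Å for C9-C1 and 2.01 Å for O3-C6 at the transition state of the substituted carbon at carbon path. Turning to the other pairing, the saddle point has lengths of 2.16 Å for C9-C6 and 2.10 Å for O3-C1 at the transition state of the substituted carbon at oxygen path.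

Now the energies. Unless the sentence names something else, read every energy as electronic energy at ωB97M-V/def2-TZVP on geometries from B3LYP-D3(BJ)/def2-SVP in the gas phase and every barrier as measured from the separated molecules. In the calculation, from the substituted carbon at oxygen path to the substituted carbon at carbon path the barrier in electronic energy above the separated molecules at ωB97M-V/def2-TZVP//B3LYP-D3(BJ)/def2-SVP in the gas phase goes up by 3.5 kcal/mol, from 10.6 kcal/mol to 14.1 kcal/mol. The substituted carbon at oxygen path is favoured over the substituted carbon at carbon path, of the paths computed.

What sets the two transition states apart? Take their place along the path from the two molecules to the ring product: the transition state is early in both paths. Next, how do the two new bonds stand against each other on the carbon at carbon route? At the transition state of the substituted carbon at carbon path, O3-C6 and C9-C1 are about equally far along.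

The charges come next, beginning with the nitrone atoms that are making the new bonds. At the carbon end, the charge on C9 at the transition state of the substituted carbon at oxygen path, 0.13 e, and that at the transition state of the substituted carbon at carbon path, 0.12 e, are about the same. At the oxygen end, the charge on O3 at the transition state of the substituted carbon at carbon path, -0.41 e, is more positive than that at the transition state of the substituted carbon at oxygen path, -0.45 e. What do the two alkyne carbons carry? The calculation has a charge of -0.28 e on C6 at the transition state of the substituted carbon at oxygen path, beside a charge of 0.03 e on C1. The other saddle point has a charge of -0.14 e on C6 at the transition state of the substituted carbon at carbon path, beside a charge of -0.13 e on C1.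

And the two ring products? The reaction energy in electronic energy between the separate, relaxed molecules of the two sides at ωB97M-V/def2-TZVP//B3LYP-D3(BJ)/def2-SVP in the gas phase on the substituted carbon at carbon path, -48.0 kcal/mol, is higher than that on the substituted carbon at oxygen path, -50.8 kcal/mol.

How far does the gap in barriers hang on the method? The method that gave the geometries has its own pair of values: the barrier in electronic energy above the separated molecules at B3LYP-D3(BJ)/def2-SVP in the gas phase on the substituted carbon at oxygen path, 5.4 kcal/mol, is lower than that on the substituted carbon at carbon path, 8.8 kcal/mol.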